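Step to study: `S=C(NCC)Nc1ncnc(-n2[cH:1][c:9](nc2)C(OC)=O)c1.[CH3:5]>>n1c(cc(N2[C@H:1]([CH3:5])[C:9](N=C2)C(=O)OC)nc1)NC(=S)NCC`. Reading the drawing: C1 carries one hydrogen and is bonded to the ring nitrogen that holds the pyrimidine ring, and that ring carries the ethyl thiourea group further out. C9, the other neighbour of C1, carries the ester group and is bonded to the second ring nitrogen. The incoming partner is the methyl radical, with C5 as its carbon.

The drawing shows an attack of a small carbon radical on a carbon of a five-membered aromatic ring.

One bond forms, C1-C5, and as drawn none breaks. C9-C1 becomes single. In the product C9 has three neighbours and carries the unpaired electron, right beside the ester group, while C1 holds a hydrogen, the methyl group, the ring nitrogen and C9. Nothing on the pyrimidine ring or the thiourea group changes as drawn.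

Open questions for later me: how close are C1 and C5 at the saddle point? How much of the change in the ring bond shows there? How high is the climb, and where does the step finish in energy?

The optimised transition state has a C1-C5 length of 2.30 Å in the transition state and C9-C1 at 1.38 Å in the transition structure. Beside those numbers, the ring bond shows a C9-C1 separation of 1.36 Å at the path's start and C9-C1 at 1.50 Å at the end of the path. The methyl carbon then sits with C1-C5 of length 1.53 Å at the product end of the path.

Now the energies: barriers count from the isolated molecules, in gas-phase electronic energy. Structures and energies rest on the neural network potential OrbMol v2. How high is the climb? The computation gives a barrier of 2.7 kcal/mol. And the finish? The step comes out with a reaction energy of -33.8 kcal/mol between the isolated, relaxed molecules of the two sides. A single starting conformer stands behind the barrier. The potential imitates ωB97M-V with def2-TZVPD. The energy of the separated reactants was raised by four tenths of a kcal/mol, a correction fitted to DFT on related steps.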